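Amino groups and a formyl group stand at the reacting atoms of `N/[CH:8]=[N:1]\[C:2](N)(N)[CH:7]=O>>N[CH:8]([N:1]=[C:2](N)N)[CH:7]=O`. A class here gathers steps in which the same bonds change; in this step a carbon-carbon bond forms, a carbon-carbon bond breaks, a carbon-nitrogen single bond becomes a double bond and a carbon-nitrogen double bond becomes a single bond; its fellow members are steps that start from one molecule, from two public data sets, recomputed here. For the class it counts which bonds change and which of them share an atom, nothing else in the molecule; no member has more than 10 non-hydrogen atoms.

What is the reactant? It is an open chain, neutral and with no formal charge on any atom, and N1 stands at its middle. On one side of N1 lies C8, a carbon with one hydrogen and one amino group, joined to N1 by a double bond. On the other side lies C2, a saturated carbon that carries two amino groups and C7. C7 is the carbon of the formyl group, with one hydrogen and a double bond to oxygen.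

Which bonds change, and between which atoms? The C2-C7 bond breaks and the C7-C8 bond forms in the same step. C8-N1 drops to a single bond, and C2-N1 rises to a double bond. At the saddle point C2, N1, C8 and C7 form a ring of four atoms.

What is new in the product? C8 is now a saturated carbon and bears the formyl group beside its amino group and its hydrogen. C2 now bears N1 and its two amino groups alone.

One level throughout, B3LYP-D3(BJ)/def2-SVP, gas phase, geometries and harmonic frequencies included; in this class one molecule passes through the saddle point; each barrier is taken from the minimum at the reactant end of the path. No vibration is ever at rest; what all of them keep at absolute zero is the zero-point energy, and its change enters the barrier. With zero-point energy the barrier of this step reads 60.6 kcal/mol, in electronic energy 63.1 kcal/mol: they differ by the correction, -2.5 kcal/mol. In the 139 steps counted for this class the median correction is -2.6 kcal/mol, four in five from -3.7 kcal/mol to -1.7 kcal/mol; this step's correction lies inside that range. Taking 2.6 kcal/mol off the electronic barrier of each of these steps gave the one with zero-point energy to within 1.1 kcal/mol in at least four cases in five: the margin to keep. Checked on this step itself: 60.5 kcal/mol from the rule, 60.6 kcal/mol from the calculation, a distance of 0.1 kcal/mol, inside the margin.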